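`C[Se@@:1](=[O:2])[C:4](C)(C)[CH:5](C(F)F)C(F)F`

Let us start with what stands on the board. Se1 carries a methyl group, the doubly bonded oxygen O2 and the carbon C4. C4 bears two methyl groups. Its neighbour C5 bears two difluoromethyl groups and the hydrogen H5.

We write the step out in full: `C[Se@@:1](=[O:2])[C:4](C)(C)[CH:5](C(F)F)C(F)F>>C[Se:1][OH:2].C[C:4](C)=[C:5](C(F)F)C(F)F`.

Reading from left to right, H5-O2 forms, and H5-C5 and C4-Se1 break. C5-C4 rises to a double bond and Se1-O2 drops to a single bond. On the right, selenium keeps its methyl group and holds a hydroxyl group through O2. In the other fragment, C4 keeps its two methyl groups and C5 keeps its two difluoromethyl groups.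

The step drawn here, read from left to right, is a selenoxide syn elimination.

At the transition state, the reacting atoms Se1, O2, H5, C5 and C4 form a ring of five atoms. How high does that saddle point stand? And when we quote its height, which number do we mean?

We need a convention before we write anything down. Here the level is ωB97M-V/def2-TZVP//B3LYP-D3(BJ)/def2-SVP in the gas phase, energies are told in electronic energy and a barrier is measured from the reactant at its lowest located minimum, save where something else is named.

The saddle point then carries an 18.9 kcal/mol barrier at ωB97M-V/def2-TZVP//B3LYP-D3(BJ)/def2-SVP in the gas phase, in electronic energy, above the reactant at its lowest located minimum.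

Now we take the kinds of energy one at a time, starting with the vibrations at their zero point. That correction brings us to a 15.4 kcal/mol barrier at ωB97M-V/def2-TZVP//B3LYP-D3(BJ)/def2-SVP in the gas phase, in electronic energy with zero-point energy, above the reactant at its lowest located minimum.

Thermal terms are the next item on the board. With them the step shows a 15.3 kcal/mol barrier at ωB97M-V/def2-TZVP//B3LYP-D3(BJ)/def2-SVP in the gas phase, in enthalpy, above the reactant at its lowest located minimum.

Then comes free energy, and we begin with every mode treated alike. The calculation arrives at a 15.9 kcal/mol barrier at ωB97M-V/def2-TZVP//B3LYP-D3(BJ)/def2-SVP in the gas phase, in free energy (harmonic, 1 atm), above the reactant at its lowest located minimum.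

What happens when the low modes get their own treatment? The step then carries a 15.4 kcal/mol barrier at ωB97M-V/def2-TZVP//B3LYP-D3(BJ)/def2-SVP in the gas phase, in free energy (low modes after Grimme, 1 atm), above the reactant at its lowest located minimum.

The standard state remains. The standard state of a solute's free energy is the reference concentration at which that free energy is defined.

Taking the molar reference with harmonic modes, we write down a 15.9 kcal/mol barrier at ωB97M-V/def2-TZVP//B3LYP-D3(BJ)/def2-SVP in the gas phase, in free energy (harmonic, 1 M), above the reactant at its lowest located minimum.

Taking it with the low modes after Grimme, we write down a 15.4 kcal/mol barrier at ωB97M-V/def2-TZVP//B3LYP-D3(BJ)/def2-SVP in the gas phase, in free energy (low modes after Grimme, 1 M), above the reactant at its lowest located minimum.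

Where does the step lead?

The step has a -11.9 kcal/mol reaction energy at B3LYP-D3(BJ)/def2-SVP in the gas phase, in electronic energy, between the minima at the two ends of the path.

The calculation also gives a -10.3 kcal/mol reaction energy at ωB97M-V/def2-TZVP//B3LYP-D3(BJ)/def2-SVP in the gas phase, in electronic energy, between the minima at the two ends of the path.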